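Exam question: for the reaction `Cc1ccc([N:7]=[N+:5]=[N-:2])cc1.[CH:4]#[CH:1]>>Cc1ccc(-[n:7]2[n:5][n:2][cH:1][cH:4]2)cc1`, trace the changing bonds along the path from the reactant end to the product end, and state how high the barrier is.

Answer: Two bonds have to be made, N7-C4 and N2-C1, and the drawing shows no pair of atoms that comes apart. N7 is the azide nitrogen that carries the aromatic ring, N5 is the central nitrogen and N2 is the terminal one. The azide `Cc1ccc([N:7]=[N+:5]=[N-:2])cc1` is drawn with a positive charge on N5 and a negative charge on N2, and its methyl group stands para to N7. C4 and C1 are the two carbons of the alkyne `[CH:4]#[CH:1]`, and each carries one hydrogen. N7 joins C4 and N2 joins C1, so a ring closes through N5. The product `Cc1ccc(-[n:7]2[cH:4][cH:1][n:2][n:5]2)cc1` is drawn without charges and contains a five-membered ring. C4-C1 is a triple bond in the drawing of the alkyne and a ring bond in the drawing of the product. N5-N2 also stands in that ring.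

The step drawn here, read from left to right, is a 1,3-dipolar cycloaddition of an azide to an alkyne.

Unless something else is named, an energy here is an electronic energy at B3LYP-D3(BJ)/def2-SVP in the gas phase and a barrier is counted from the complex of the two partners. The bond orders are of Wiberg's kind, in the IAO basis.

The atoms to watch are N7 and C4, and N2 and C1. 2% into the stretch of the path in which the bonds change, the electronic energy at B3LYP-D3(BJ)/def2-SVP in the gas phase stands at 11.0 kcal/mol above the complex of the two partners; N7-C4 is 2.46 Å long (bond order 0.07), N2-C1 is 2.52 Å long (0.07).

Where does the transition state lie? The transition state lies at 32% of the stretch of the path in which the bonds change.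

What is its position when judged by the bond orders of N7-C4 and N2-C1? At the transition state the two forming bonds stand, on average, at 23% of their change in bond order; under 40% counts as early and over 60% as late, so it is early; the per cent of the stretch measures something else, the place on the way.

How high does the transition state stand? The calculation gives a barrier of 17.8 kcal/mol above the complex of the two partners, in electronic energy at B3LYP-D3(BJ)/def2-SVP in the gas phase. Beside it stands a barrier of 22.5 kcal/mol above the complex of the two partners, in electronic energy at ωB97M-V/def2-TZVP//B3LYP-D3(BJ)/def2-SVP in the gas phase.

The path runs in one stage.

On the product side of the transition state, the atoms to read are again N7 and C4, and N2 and C1. 73% into the stretch of the path in which the bonds change, the electronic energy at B3LYP-D3(BJ)/def2-SVP in the gas phase stands at 17.5 kcal/mol below the complex of the two partners; N7-C4 is 1.78 Å long (bond order 0.85), N2-C1 is 1.63 Å long (0.98).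

At 73% of that stretch the path is not yet at its end: the energy there lies 51.3 kcal/mol above the minimum at the product end of the path. Over the whole step, the calculation finds a reaction energy of -68.8 kcal/mol between the minima at the two ends of the path, in electronic energy at B3LYP-D3(BJ)/def2-SVP in the gas phase.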